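`C/[N+:9]([CH2-:3])=[CH:8]\c1ccc(F)cc1.Br[C:2]#[CH:1]>>C[N:9]1[CH2:3][C:2](Br)=[CH:1][C@@H:8]1c1ccc(F)cc1`

`C/[N+:9]([CH2-:3])=[CH:8]\[C:5](C)=O.Br[C:2]#[CH:1]>>C[N:9]1[CH2:3][C:2](Br)=[CH:1][C@@H:8]1[C:5](C)=O`

The two reactions shown share their class: either one, taken from left to right as drawn, is a 1,3-dipolar cycloaddition of an azomethine ylide to an alkyne.

The 4-fluorophenyl member and the acetyl member share the alkyne on the left-hand side, with bromine on C2 and hydrogen on C1, and they share the ylide frame: C3 is a methylene end with the formal negative charge, N9 carries a methyl group and the formal positive charge, and C8 is doubly bonded to N9. The right-hand side of each is a neutral five-membered ring of N9, C3, C2, C1 and C8. That side has two bonds which the left-hand side lacks: C8-C1 and C3-C2. C1-C2, a triple bond on the left-hand side, is a double bond on the right-hand side, and C8-N9 drops to a single bond. The formal charges on C3 and N9 are gone. The one changed group is the substituent on C8: a 4-fluorophenyl group in the 4-fluorophenyl member, and an acetyl group, attached through C5, in the acetyl member. On both sides of each reaction this group sits directly on C8, an atom whose bonds change. On the right-hand side, C8 is the ring carbon between N9 and C1. The fluorine lies further off, at the para position of the phenyl ring.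

Structures are not part of the comparison: reactants and products are those optimised at B3LYP-D3(BJ)/def2-SVP for both levels; a reaction energy is, for both members, the difference between the separate, relaxed molecules of the two sides, left-hand side subtracted from right-hand side; neither the kind of energy nor the medium changes: each number is an electronic reaction energy in the gas phase; a difference of 1.0 kcal/mol or less is too close to call; above that, the lower reaction energy is the more negative or less positive one.

At B3LYP/def2-SVP the 4-fluorophenyl member shows a reaction energy of -84.5 kcal/mol, the acetyl member one of -70.5 kcal/mol; the 4-fluorophenyl member's reaction energy is the lower of the two, by 14.0 kcal/mol.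

For the reaction energy at B3LYP-D3(BJ)/def2-SVP the calculation returns -91.3 kcal/mol for the 4-fluorophenyl member and -77.5 kcal/mol for the acetyl member, so that the 4-fluorophenyl member lies 13.8 kcal/mol lower.

The acetyl member's reaction energy less the 4-fluorophenyl member's equals the energy of an exchange on paper, in which the acetyl member's reaction runs forwards and the 4-fluorophenyl member's backwards.

The 4-fluorophenyl member's reaction energy shifts by -6.8 kcal/mol between B3LYP/def2-SVP and B3LYP-D3(BJ)/def2-SVP; the acetyl member's shifts by -7.0 kcal/mol; the difference between the two changes by 0.2 kcal/mol, from +14.0 kcal/mol to +13.8 kcal/mol.

For this class the count runs over 876 pairs, which draw on 582 reactions: 0.6 kcal/mol is the median size of a difference's change, 7.5 kcal/mol that of a reaction energy's shift; in eight pairs out of ten the change is 1.2 kcal/mol or less; a lower member is named at B3LYP/def2-SVP in 784 pairs; at B3LYP-D3(BJ)/def2-SVP that member stays lower in 755, gives way in none, and the call is too close in 29; this pair is one of the pairs counted for the class.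

If a pair is a new one of this class, take the difference as it stands at B3LYP/def2-SVP and use that value at B3LYP-D3(BJ)/def2-SVP: eight pairs out of ten stay within 1.2 kcal/mol; of the 784 ranked pairs the ranking survives in 755; a difference changes by 0.6 kcal/mol in the median, a reaction energy on its own shifts by 7.5 kcal/mol: at least twice as much; whether either level is right in itself, these counts do not say.

For this pair the rule is off by 0.2 kcal/mol, a miss within the 1.2 kcal/mol that covers eight pairs in ten; and the 4-fluorophenyl member keeps the lower reaction energy from B3LYP/def2-SVP to B3LYP-D3(BJ)/def2-SVP.

How often such an estimate holds was counted on some computed cases of the class; for further cases it may hold less often.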